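`O=[C:5]1[CH:1]=[C:9](c2ccccc2)[C@H:7]1C1OCCO1`

C5-C7 has to break in `O=[C:5]1[CH:1]=[C:9](c2ccccc2)[C@H:7]1C1OCCO1`. C5-C1 rises to a double bond, C9-C7 rises to a double bond, and C1-C9 drops to a single bond. The starting molecule is a four-membered ring carrying a carbonyl oxygen, a phenyl group and one further group, and the product `O=[C:5]=[CH:1]/[C:9](c1ccccc1)=[CH:7]/C1OCCO1` is an open chain. C5 bears the oxygen, C9 bears the phenyl group, and C7 bears the group that is varied.

What is varied, and where does it sit? On C7, the 1,3-dioxolan-2-yl group of `O=[C:5]1[CH:1]=[C:9](c2ccccc2)[C@H:7]1C1OCCO1` is exchanged for the cyclopropyl group of `O=[C:5]1[CH:1]=[C:9](c2ccccc2)[C@H:7]1C1CC1`. The change therefore stands directly on an atom that loses a bond. Two of the changing bonds end at C7: C5-C7 and C9-C7. The other two, C5-C1 and C1-C9, have C1 in common and touch C7 at neither end. Three questions are open. What does the exchange do to the barrier? What do the two transition states look like? Where does each ring opening end?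

The barrier comes first. For the energies that now enter, unless something else is named, an energy here is an electronic energy at ωB97M-V/def2-TZVP on geometries from B3LYP-D3(BJ)/def2-SVP in the gas phase, and a barrier is counted from the reactant at its lowest located minimum. From the 1,3-dioxolan-2-yl member to the cyclopropyl member the barrier in electronic energy above the reactant at its lowest located minimum at ωB97M-V/def2-TZVP//B3LYP-D3(BJ)/def2-SVP in the gas phase goes down by 1.8 kcal/mol, from 28.6 kcal/mol to 26.8 kcal/mol.

Now the two transition states. The varied group hangs on C7, and the bond to examine is the one that breaks at that atom, C5-C7. For the progress of a bond, bond orders are Wiberg bond orders in the IAO basis, at B3LYP-D3(BJ)/def2-SVP. How long is C5-C7 at each saddle point, and how much of its change in bond order has it made there? The two members are about the same in the C5-C7 distance and the share of its change in bond order that C5-C7 has made, all at the transition state.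

Where on the path does each saddle point stand? The transition state is central in both members.

That leaves the end of the step, the open chain set against the ring it came from. The open chain `O=C=C/C(=C/C1OCCO1)c1ccccc1` comes with a reaction energy for the 1,3-dioxolan-2-yl member of 2.4 kcal/mol in electronic energy between the separate, relaxed molecules of the two sides at ωB97M-V/def2-TZVP//B3LYP-D3(BJ)/def2-SVP in the gas phase. The open chain `O=C=C/C(=C/C1CC1)c1ccccc1` comes with a reaction energy for the cyclopropyl member of 1.4 kcal/mol in electronic energy between the separate, relaxed molecules of the two sides at ωB97M-V/def2-TZVP//B3LYP-D3(BJ)/def2-SVP in the gas phase.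

And how do the two barriers look with the method that produced the geometries? The barrier in electronic energy above the reactant at its lowest located minimum at B3LYP-D3(BJ)/def2-SVP in the gas phase for the cyclopropyl member, 23.7 kcal/mol, is lower than that for the 1,3-dioxolan-2-yl member, 26.6 kcal/mol.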